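On the drawing, `COc1ccc([CH:6]=[N+:2]=[N-:8])cc1.c1cc([C:7]#[CH:5])co1>>COc1ccc([C@H:6]2[N:2]=[N:8][CH:5]=[C:7]2c2ccoc2)cc1`, the diazo carbon C6 carries a para-methoxyphenyl group and one hydrogen, and C7, one end of the triple bond, carries a furan ring. C5, the other end, carries only hydrogen, and N8 is the terminal nitrogen of the diazo group. Two bonds form, C6-C7 and N8-C5, and the product is a five-membered ring. The diazo partner `COc1ccc(C=[N+]=[N-])cc1` stays the same in both reactions. The one change sits on C7, an atom where a new bond forms: it carries a 3-furyl group in `[CH:5]#[C:7]c1ccoc1` and a 2-furyl group in `[CH:5]#[C:7]c1ccco1`. In the 2-furyl member the ring carbon bonded to C7 also carries the ring oxygen; in the 3-furyl member one ring carbon stands between them.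

The forecaster reasoned that the barrier would hang mainly on how well the alkyne could accept electron density at C7. It thought the 2-furyl ring would overlap strongly with the alkyne and spread any charge at C7 more effectively. The 3-furyl ring was thought to conjugate more weakly, like a plain vinyl group. The forecaster expected the 2-furyl alkyne to have the lower barrier, and it guessed a figure for the gap.

What follows is electronic energy at ωB97M-V/def2-TZVP on geometries from B3LYP-D3(BJ)/def2-SVP in the gas phase, with each barrier counted from the separated molecules, wherever nothing else is named. On the order of the two members, the blind forecast that the 2-furyl member would have the lower barrier holds: the barrier in electronic energy above the separated molecules at ωB97M-V/def2-TZVP//B3LYP-D3(BJ)/def2-SVP in the gas phase for the 2-furyl member, 13.0 kcal/mol, is lower than that for the 3-furyl member, 15.2 kcal/mol. The blind forecast of 1.2 kcal/mol for the gap by which the 2-furyl member would lie below the other, both barriers taken in electronic energy above the separated molecules at ωB97M-V/def2-TZVP//B3LYP-D3(BJ)/def2-SVP in the gas phase, came out 1.0 kcal/mol too small, which counts as a hit. In the calculation, the barrier in electronic energy above the separated molecules at ωB97M-V/def2-TZVP//B3LYP-D3(BJ)/def2-SVP in the gas phase of the 3-furyl member lies 2.2 kcal/mol above that of the 2-furyl member. The calculation also holds a second pair of barriers, and the barrier in electronic energy above the separated molecules at B3LYP-D3(BJ)/def2-SVP in the gas phase for the 3-furyl member, 11.7 kcal/mol, is higher than that for the 2-furyl member, 9.5 kcal/mol.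

For the transition states, bond orders are Wiberg bond orders in the IAO basis and charges are IAO charges, at B3LYP-D3(BJ)/def2-SVP. The transition state is early in both members. The bond to ask about now is C6-C7, at the carbon that holds the furan ring. The two members are about the same in the C6-C7 distance, the charge on C6, the charge on N8 and the charge on C5, all at the transition state. The other new bond is N8-C5, and N8-C5 at the transition state of the 2-furyl member, 2.23 Å, is longer than that bond at the transition state of the 3-furyl member, 2.17 Å. N8-C5 and C6-C7 are about equally far along at the transition state of the 3-furyl member. With the ring closed, the reaction energy in electronic energy between the separate, relaxed molecules of the two sides at ωB97M-V/def2-TZVP//B3LYP-D3(BJ)/def2-SVP in the gas phase for the 3-furyl member, -55.6 kcal/mol, is higher than that for the 2-furyl member, -57.6 kcal/mol.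

Does the N8-C5 distance go along with the barrier here?

In this pair the lower barrier in electronic energy above the separated molecules at ωB97M-V/def2-TZVP//B3LYP-D3(BJ)/def2-SVP in the gas phase goes with the longer N8-C5 distance at the transition state.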